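Question: for the step `C/[N:8]=[CH:7]/[CH:2]=[C:5](/c1ccncc1)[O:1][C:9](C)=O>>C[N:8](/[CH:7]=[CH:2]\[C:5](c1ccncc1)=[O:1])[C:9](C)=O`, which bonds change between the labelled atoms, and what barrier does the calculation give for it?

In the reactant, N8 bears a methyl group and is doubly bonded to C7. C7 and C2 each bear one hydrogen and are joined by a single bond. C2 is doubly bonded to C5, and C5 bears a pyridine ring and O1. O1 links C5 to C9, the carbon of an acetyl group, and C9 bears a methyl group and a doubly bonded oxygen of its own. The pyridine ring is six-membered, and its nitrogen stands opposite the carbon that carries the open chain. Across the double bond between C2 and C5, as drawn, O1 stands cis to C7. Three carbons, C5, C2 and C7, separate O1 from N8.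

The step drawn here, read from left to right, is a 1,5-shift of an acyl group from oxygen to nitrogen.

The new bond N8-C9 forms and O1-C9 breaks, so the acetyl group passes from O1 to N8 with its methyl group and its doubly bonded oxygen unchanged. Along the chain, the drawn double bonds change places: C7-C2 rises to a double bond and N8-C7 drops to a single bond, while C5-O1 rises to a double bond and C2-C5 drops to a single bond. The pyridine ring and the methyl group on N8 are bonded as before.

The product is a ketone and an amide in one molecule. N8 now bears the acetyl group, its methyl group and C7, and O1 is the carbonyl oxygen on C5. N8 and C5 stand cis across the new double bond.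

On geometries from B3LYP-D3(BJ)/def2-SVP throughout: electronic energies in the gas phase, with barriers from the reactant at its lowest located minimum.

Between B3LYP-D3(BJ)/def2-SVP and B3LYP-D3(BJ)/def2-TZVP this step's barrier moves by +2.4 kcal/mol: from 7.7 kcal/mol to 10.1 kcal/mol.

For that change the class's median is +1.9 kcal/mol over 96 steps computed alike; eight of ten lie between +0.8 kcal/mol and +2.5 kcal/mol; this step lies inside that span.

For a next step of this class computed alike: add the class's median to the barrier at B3LYP-D3(BJ)/def2-SVP and allow for 1.1 kcal/mol: in eight of ten or more of these steps the sum lay that near the barrier at B3LYP-D3(BJ)/def2-TZVP.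

For this step the sum is 9.6 kcal/mol and the barrier at B3LYP-D3(BJ)/def2-TZVP 10.1 kcal/mol: 0.5 kcal/mol apart, within the allowance; taken as it is, the barrier at B3LYP-D3(BJ)/def2-SVP misses that at B3LYP-D3(BJ)/def2-TZVP by 2.4 kcal/mol; this step is itself among the 96 steps counted.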